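Let us begin with what we can draw on the board. The diene `C=C/C=C/C` meets the aldehyde `COCCC=O`, and the whole step reads `C/[CH:4]=[CH:8]/[CH:7]=[CH2:2].COCC[CH:5]=[O:1]>>COCC[C@H:5]1[CH2:2][CH:7]=[CH:8][C@H:4](C)[O:1]1`. Reading along the diene, we have C2 as a bare methylene end, then C7 and C8, and then C4, which carries a methyl group. The aldehyde brings C5 and O1, with a methoxyethyl chain on C5. Two bonds form, C2-C5 and C4-O1, and a ring of six atoms closes.

Now we make one change. The other member carries an acetyl group on C4 in place of the methyl group: `CC(=O)/[CH:4]=[CH:8]/[CH:7]=[CH2:2].COCC[CH:5]=[O:1]>>COCC[C@H:5]1[CH2:2][CH:7]=[CH:8][C@H:4](C(C)=O)[O:1]1`. Everything else on the board stays as it was. The changed group sits directly on an atom that gains a bond, and C2 stays bare in both members.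

What should that do? The forecaster pictured electrons flowing from the diene into the aldehyde carbonyl. The forecaster reasoned that a methyl group on C4 would raise the occupied orbitals of the diene and would help C2 reach C5. The forecaster expected an acetyl group to pull density out of the diene and to make it a poorer partner for the aldehyde. It reasoned that the conjugation of the acetyl carbonyl would be lost as C4 bonds to O1. The forecaster concluded that the methyl member would have the lower barrier. It guessed a size for the gap as well.

Unless something else is named, an energy here is an electronic energy at ωB97M-V/def2-TZVP on geometries from B3LYP-D3(BJ)/def2-SVP in the gas phase and a barrier is counted from the separated molecules. Each member's transition state is the exo one; the endo paths are not compared here. The blind forecast that the methyl member would have the lower barrier holds: the barrier in electronic energy above the separated molecules at ωB97M-V/def2-TZVP//B3LYP-D3(BJ)/def2-SVP in the gas phase for the methyl member, 25.5 kcal/mol, is lower than that for the acetyl member, 27.4 kcal/mol. As to the size of the gap, the blind forecast of 3.0 kcal/mol for the gap by which the methyl member would lie below the other, both barriers taken in electronic energy above the separated molecules at ωB97M-V/def2-TZVP//B3LYP-D3(BJ)/def2-SVP in the gas phase, came out 1.1 kcal/mol too large, which counts as a hit. Going from the acetyl group to the methyl group on C4, the barrier in electronic energy above the separated molecules at ωB97M-V/def2-TZVP//B3LYP-D3(BJ)/def2-SVP in the gas phase of the methyl member lies 1.9 kcal/mol below that of the acetyl member.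

Now we turn to the two transition states and take them bond by bond. The bond orders are of Wiberg's kind, in the IAO basis and the charges are IAO charges, at B3LYP-D3(BJ)/def2-SVP. The group stands on C4. The bond to ask about next is C4-O1. The two members are about the same in the C4-O1 distance, the charge on C2, the charge on C5 and the charge on O1, all at the transition state.

Then we walk to the other end of the diene and ask about C2-C5. C2-C5 at the transition state of the methyl member, 2.03 Å, is longer than that bond at the transition state of the acetyl member, 1.99 Å. The optimised structure of the acetyl member has 1.99 Å for C2-C5 and 2.09 Å for C4-O1 at the transition state of the acetyl member, and at the transition state of the acetyl member, C4-O1 is less advanced than C2-C5. Back on C4, the atom that carries the change, the charge on C4 at the transition state of the methyl member, 0.04 e, is more positive than that at the transition state of the acetyl member, -0.05 e.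

How far along the path do these saddle points sit? The transition state is central in both members. And where does the step end? In the calculation, the reaction energy in electronic energy between the separate, relaxed molecules of the two sides at ωB97M-V/def2-TZVP//B3LYP-D3(BJ)/def2-SVP in the gas phase for the acetyl member, -27.6 kcal/mol, and that for the methyl member, -28.5 kcal/mol, are about the same. For the last line on the board, the barrier in electronic energy above the separated molecules at B3LYP-D3(BJ)/def2-SVP in the gas phase for the methyl member, 20.8 kcal/mol, is lower than that for the acetyl member, 22.5 kcal/mol.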